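Faced with `COC(=O)[N-:8][N+:5](C)=[CH2:7].C[C:3]#[CH:1]>>COC(=O)[N:8]1[N:5](C)[CH2:7][CH:1]=[C:3]1C`, the forecaster thought at once of one small molecule adding across the triple bond of the other and closing a ring.

The step drawn here, read from left to right, is a 1,3-dipolar cycloaddition of an azomethine imine to an alkyne.

Partner A is `[CH2:7]=[N+:5](C)[N-:8]C(=O)OC`, which bears N5, C7 and N8, and partner B is `[CH:1]#[C:3]C`, which bears C1 and C3. In partner A the methylene carbon C7 is double-bonded to N5, which carries a methyl group and a formal positive charge. N5 is bonded to N8, which carries the formal negative charge and the ester group. In partner B the terminal carbon C1 bears one hydrogen and C3 bears the methyl group. Two bonds form, C7-C1 and N8-C3. C7-N5 drops to a single bond and C1-C3 drops to a double bond. The product holds a five-membered ring.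

How should the two new bonds compare? The forecaster reasoned that the ester group would pull density out of N8 into the carbonyl and weaken it as a nucleophile. The methyl group on C3 was expected to leave that carbon the harder one to reach and the more electron-rich of the pair, though this last point is probably mistaken, as a methyl group tends to make the far carbon, C1, the more electron-rich one. On the forecaster's reasoning, both effects should keep N8 and C3 apart. C7 was expected to meet the unsubstituted carbon C1 unopposed, and that contact should be the shorter of the two. The forecaster pictured both forming bonds as still long at the saddle point.

How high should the climb be? The forecaster reasoned that partner B had no heteroatom to polarise it. It concluded that the orbital match with partner A would be moderate. A barrier typical of an unactivated dipole meeting an unactivated alkyne was expected from this.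

Where on the path should the saddle point lie? The forecaster argued that turning a triple bond and a dipole into two new sigma bonds and a ring would be strongly exothermic. It concluded that the transition state should sit early.

The calculation starts from the saddle point itself, a structure with a single imaginary frequency of 356i cm-1. Take the carbon-carbon contact. The optimised structure has C7-C1 measuring 2.19 Å at the transition state. The forecast of 2.18 Å for C7-C1 came out 0.01 Å too short, which counts as a hit. The finished ring has C7-C1 measuring 1.51 Å at the product end of the path.

For the nitrogen-carbon contact the saddle point shows N8-C3 measuring 2.41 Å at the transition state. The forecast of 2.38 Å for N8-C3 came out 0.03 Å too short, which counts as a hit. The finished ring has N8-C3 measuring 1.42 Å at the product end of the path.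

How far have the bonds come at that point? By bond order is meant the Wiberg bond order in the IAO basis, by charge the IAO charge, at B3LYP-D3(BJ)/def2-SVP. The saddle point carries a bond order of 0.32 for C7-C1 at the transition state and a bond order of 0.20 for N8-C3. Beside them stand a bond order of 1.43 for C7-N5 and a bond order of 2.54 for C1-C3. How the change is spread over the path is the next question. Along the path the bonds change in one stage. C7-C1 has covered 32% of the way to its product bond order at the transition state, and N8-C3 has covered 19% of the way to its product bond order. On average the two forming bonds stand at 25% of their change in bond order. The blind forecast that the transition state would be early holds: the transition state is early.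

Next come the frontier orbitals of the two partners. The gap from the HOMO of partner A to the LUMO of partner B at B3LYP-D3(BJ)/def2-SVP, 7.3 eV, is larger than the gap from the HOMO of partner B to the LUMO of partner A at B3LYP-D3(BJ)/def2-SVP, 5.7 eV.

Now the energies. Unless something else is named, an energy here is an electronic energy at ωB97M-V/def2-TZVP on geometries from B3LYP-D3(BJ)/def2-SVP in the gas phase and a barrier is counted from the separated molecules. What does it cost to bend each partner into its shape at the saddle point? The electronic distortion energy of partner A at B3LYP-D3(BJ)/def2-SVP in the gas phase, 8.5 kcal/mol, and that of partner B, 8.3 kcal/mol, are about the same. Once bent, the two partners meet with an electronic interaction energy of -15.0 kcal/mol between the two distorted partners at the transition state at B3LYP-D3(BJ)/def2-SVP in the gas phase. What is released over the whole step? The calculation has a reaction energy that comes to -66.3 kcal/mol between the separate, relaxed molecules of the two sides, in electronic energy at ωB97M-V/def2-TZVP//B3LYP-D3(BJ)/def2-SVP in the gas phase.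

The last question is the height of the climb to the saddle point. On the geometries optimised at B3LYP-D3(BJ)/def2-SVP, the saddle point's and those of the minima on both sides, the barrier in electronic energy above the separated molecules in the gas phase comes to 6.3 kcal/mol at M06-2X/6-311+G(d,p), 4.5 kcal/mol at PBE0-D3(BJ)/def2-TZVP, 4.4 kcal/mol at ωB97X-D/def2-SVP and 7.0 kcal/mol at ωB97M-V/def2-TZVP. The blind forecast of 17.0 kcal/mol for the barrier in electronic energy above the separated molecules at ωB97M-V/def2-TZVP//B3LYP-D3(BJ)/def2-SVP in the gas phase came out 10.0 kcal/mol too high.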